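On seeing `c1ccc(C[C:5]2=[CH:8][CH:3]=[CH:9][CH2:4][S:7]2)cc1>>c1ccc(C[C:5](=[S:7])/[CH:8]=[CH:3]\[CH:9]=[CH2:4])cc1`, the forecaster thought of a ring that would reorganise all at once around one breaking bond.

As drawn, from left to right, this step is a six-electron ring opening of a 2H-thiopyran, in which the bond from sulfur to the saturated ring carbon breaks, to an open-chain thiocarbonyl compound with a cis middle double bond.

The drawing can be read atom by atom. The six-membered ring holds S7, C5, C8, C3, C9 and C4, with double bonds between C5 and C8 and between C3 and C9. C5 carries the benzyl group, and C4 is the saturated ring carbon, joined to S7 and C9. S7-C4 breaks. S7-C5 rises to a double bond, and C3-C8 and C4-C9 each rise to a double bond as well. C8-C5 drops to a single bond, and C9-C3 drops to a single bond. The benzyl group stays on C5, which becomes the thiocarbonyl carbon of the open chain.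

The forecaster reasoned that a carbon-sulfur double bond would be weak. It reasoned that trading a carbon-sulfur single bond for such a double bond would be an uphill exchange. The forecaster expected the ring to be the more stable isomer. Conjugation across the open chain should moderate that penalty, but it should not erase it. An uphill opening should place the transition state toward the product side. The forecaster argued that S7-C4 would have to stretch a long way before the delocalization paid off. A large and polarizable sulfur should allow such a stretch. The barrier was expected to combine the intrinsic cost of breaking the sulfur-carbon bond with the penalty of forming the thiocarbonyl group. The forecaster thought that the weak double bond would give back little. It concluded that the transition state would be late. The forecaster guessed a figure for the barrier and a figure for the S7-C4 distance at the transition state.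

For the energies that come below, here the level is ωB97M-V/def2-TZVP//B3LYP-D3(BJ)/def2-SVP in the gas phase, energies are told in enthalpy and a barrier is measured from the minimum at the reactant end of the path, save where something else is named. Bond orders are Wiberg bond orders in the IAO basis and charges are IAO charges, at B3LYP-D3(BJ)/def2-SVP. The path has a single stage.

The breaking bond is the natural place to begin. The optimised structures have S7-C4 measuring 1.83 Å at the reactant end of the path, and then S7-C4 measuring 2.58 Å at the transition state. The forecast of 2.40 Å for S7-C4 was 0.18 Å too short.

The ring bonds come next. The computed structure shows an S7-C4 bond order of 0.32, an S7-C5 bond order of 1.53 and a C4-C9 bond order of 1.56. Beside these stand a C3-C8 bond order of 1.48, a C9-C3 bond order of 1.32 and a C8-C5 bond order of 1.32. S7-C4 has covered 73% of the way to its product bond order. As for the position of the saddle point on the path, the blind forecast that the transition state would be late holds: this is a late transition state.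

Two atoms remain to be looked at, the two ends of the breaking bond. At the sulfur end, the calculation places 0.16 e on S7 at the reactant end of the path and -0.07 e on S7 at the transition state. At the carbon end stand -0.32 e on C4 at the reactant end of the path and -0.21 e on C4 at the transition state.

The energies of the step come next. Opening the ring comes with a reaction energy of 25.9 kcal/mol at ωB97M-V/def2-TZVP//B3LYP-D3(BJ)/def2-SVP in the gas phase, in enthalpy, between the minima at the two ends of the path. Two continuum treatments ask what a surrounding medium does to the climb. The barrier, counted from the reactant at its lowest located minimum, moves by 0.5 kcal/mol on the way from the gas phase into the SMD (solvation model based on density) continuum model of acetonitrile, at B3LYP-D3(BJ)/def2-SVP, in electronic energy: the two values count as about the same. The barrier, counted from the reactant at its lowest located minimum, moves by 0.3 kcal/mol on the way from the gas phase into the SMD (solvation model based on density) continuum model of toluene, at B3LYP-D3(BJ)/def2-SVP, in electronic energy: the two values count as about the same.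

The last question is the height of the climb across the functionals. The barrier in enthalpy above the minimum at the reactant end of the path in the gas phase, always with the saddle point and the minima on both sides as optimised at B3LYP-D3(BJ)/def2-SVP, comes to 24.3 kcal/mol at B3LYP-D3(BJ)/def2-SVP, 30.2 kcal/mol at M06-2X/6-31G(d), 30.9 kcal/mol at M06-2X/def2-TZVP, 29.8 kcal/mol at ωB97X-D/6-311+G(d,p) and 32.0 kcal/mol at ωB97M-V/def2-TZVP. The blind forecast of 28.0 kcal/mol for the barrier in enthalpy above the minimum at the reactant end of the path at ωB97M-V/def2-TZVP//B3LYP-D3(BJ)/def2-SVP in the gas phase was 4.0 kcal/mol too low.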